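`C=[C:3]=[N:6]C.C[C:1](=O)[OH:8]`

Which bonds have to be made and broken between the labelled atoms C1, C3, N6 and O8 in `C=[C:3]=[N:6]C.C[C:1](=O)[OH:8]>>C=[C:3]([N:6](C)[C:1](C)=O)[OH:8]`? In this step a carbon-nitrogen bond forms, a carbon-oxygen bond forms, a carbon-oxygen bond breaks and a carbon-nitrogen double bond becomes a single bond; the steps of its class, steps that start from two molecules, taken from a public data set and computed anew, all share this pattern of bonds between the same elements. Membership goes by the changing bonds and by which of them share an atom, not by what else the molecules bear; the largest member has 10 non-hydrogen atoms.

What sits at the reacting atoms? The ketenimine `C=[C:3]=[N:6]C` is a chain of a methylene carbon, C3 and N6, joined by two double bonds, and N6 carries a methyl group. Acetic acid, `C[C:1](=O)[OH:8]`, has C1 as its carboxyl carbon: C1 carries a methyl group, a carbonyl oxygen and the hydroxyl oxygen O8, and O8 carries a hydrogen.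

Which atom takes which new partner? N6-C1 forms, and this bond joins the nitrogen of the ketenimine to the carboxyl carbon of the acid. C1-O8 breaks and C3-O8 forms, which moves the hydroxyl oxygen from C1 to C3. N6-C3 drops to a single bond.

What shape do the reacting atoms take at the saddle point? There, C1, O8, C3 and N6 form a ring of four atoms.

What is new in the product, `C=[C:3]([OH:8])[N:6](C)[C:1](C)=O`? C3 now bears the hydroxyl group beside its methylene carbon, and N6 now bears an acetyl group, built on C1, beside its methyl group.

B3LYP-D3(BJ)/def2-SVP for energies, geometries and harmonic frequencies alike, ideal gases at 298.15 K and 1 atm each; in this class two molecules meet at the saddle point, and barriers count from the separated molecules. A free energy of activation holds more than the electronic barrier: the changes in zero-point energy and thermal enthalpy, and the entropy change times minus the temperature. This step's barrier is 45.4 kcal/mol in electronic energy and 58.5 kcal/mol in free energy: a correction of +13.1 kcal/mol. At the saddle point the two partners travel and tumble as one body; the free motion that is lost shows in the entropy term, +13.4 kcal/mol by itself. The class is counted over 65 steps: their median correction is +12.3 kcal/mol, and four in five of them fall between +10.7 kcal/mol and +14.0 kcal/mol; the step told here lies inside that range. To estimate a further step of this class, add 12.3 kcal/mol to its electronic barrier and expect to be within 1.7 kcal/mol, as for at least four in five counted steps. 45.4 kcal/mol plus 12.3 kcal/mol makes 57.7 kcal/mol; computed: 58.5 kcal/mol; the gap, 0.8 kcal/mol, lies inside the margin.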